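Which bonds change, and between which atoms, in `c1coc([C@@:2]23[CH:3]=[CH:10][C@@H:5]([CH:9]=[CH:4]2)[CH2:1][CH2:7]3)c1>>c1coc(-[c:2]2[cH:3][cH:10][cH:5][cH:9][cH:4]2)c1.[CH2:1]=[CH2:7]`, and what barrier does the calculation give for this step?

As drawn, from left to right, this step is a retro-Diels-Alder loss of an alkene from a bicyclooctadiene to an arene.

The bonds to be broken are C2-C7 and C5-C1, and no new bond joins two atoms that stand apart in the reactant. The reactant `c1coc([C@:2]23[CH:4]=[CH:9][C@H:5]([CH:10]=[CH:3]2)[CH2:1][CH2:7]3)c1` has two bridgehead carbons, C2 and C5, linked by three bridges: C3 and C10, C4 and C9, C7 and C1. C2 carries a furan ring, bonded through the ring carbon next to oxygen, and C5 carries one hydrogen. C3, C10, C4 and C9 each carry one hydrogen, and C1 and C7 each carry two. C1-C7 rises to a double bond, and these two methylene ends leave as ethene, `C=C`. The six carbons C2, C3, C10, C5, C9 and C4 form the benzene ring of phenylfuran, `[cH:5]1[cH:10][cH:3][c:2](-c2ccco2)[cH:4][cH:9]1`. C2-C3, C2-C4, C10-C5 and C5-C9, drawn single in the reactant, gain double-bond character, while C3-C10 and C9-C4, drawn double there, become ring bonds of the arene.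

The geometries are those optimised in the gas phase, and a solvent model enters by single-point energies on them; the zero of every barrier is the reactant at its lowest located minimum; every barrier here is an electronic energy at B3LYP-D3(BJ)/def2-SVP.

This step has a barrier of 24.7 kcal/mol in the gas phase and one of 24.4 kcal/mol in a conductor-like polarizable continuum model of acetonitrile; that makes a shift of -0.3 kcal/mol.

Taking the 158 counted steps of the class together, this change of medium moves the barrier by -0.7 kcal/mol in the median; -1.2 kcal/mol to -0.1 kcal/mol covers eight of ten steps; this step belongs to those counted and lies within that span.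

When a further step of the class is taken up, the barrier in the conductor-like model of acetonitrile is estimated as the one in the gas phase less 0.7 kcal/mol, in most cases within 0.6 kcal/mol, the span's greatest distance from the median; no error of a continuum model is in that margin, only the spread of the shift; more than half of the median shift is margin here (0.6 kcal/mol of 0.7 kcal/mol): the direction carries to a further step, the size much less so.

With this step's own numbers the rule reads 24.7 kcal/mol less 0.7 kcal/mol, or 24.0 kcal/mol; in the conductor-like model of acetonitrile the calculation finds 24.4 kcal/mol, and that leaves 0.4 kcal/mol, inside the margin; without the 0.7 kcal/mol of the rule the gap is 0.3 kcal/mol, the smaller of the two: here the 0.7 kcal/mol takes the estimate further off.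

How often such an estimate holds was counted on some computed cases of the class; for further cases it may hold less often.

B3LYP-D3(BJ)/def2-SVP puts this step's gas-phase barrier too low: on the same geometries ωB97M-V/def2-TZVP gives 32.6 kcal/mol.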